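Two small molecules meet here. One is `[CH-:5]=[N+:6]=[CH2:1]`, a three-atom chain with nitrogen N6 in the middle, double-bonded to both end carbons. The other is `N[CH:7]=O`, formamide, whose carbon C7 carries an oxygen, an amino group and the hydrogen H7. The step as a whole is drawn as `[CH-:5]=[N+:6]=[CH2:1].N[CH:7]=O>>N[C:7](=O)[CH2:1][N:6]=[CH2:5]`. In this step, as in every member of its class, a carbon-carbon bond forms, a carbon-hydrogen bond forms, a carbon-hydrogen bond breaks and a carbon-nitrogen double bond becomes a single bond; the members are steps that start from two molecules, all from a public data set and recomputed here. The class takes in which changing bonds share an atom and leaves out all else in a structure; in size the members go up to 9 non-hydrogen atoms. The end carbon C5 bears one hydrogen and the formal negative charge, and N6 bears the formal positive charge and no hydrogen. The other end carbon, C1, is a methylene end with two hydrogens. The chain carries no substituent beyond these hydrogens. On formamide, the oxygen is double-bonded to C7 and the amino nitrogen is singly bonded to it. Two bonds form in this step and one breaks. C1-C7 forms between the methylene end of the chain and the carbonyl carbon. C7-H7 breaks, and C5-H7 forms at the other end of the chain. C1-N6 drops to a single bond. In the product, `[CH2:5]=[N:6][CH2:1][C:7](N)=O`, C7 bears C1 in the place of H7, C5 bears two hydrogens, and the formal charges on C5 and N6 are gone. Both barriers are electronic energies in the gas phase, counted from the separated molecules, on geometries from B3LYP-D3(BJ)/def2-SVP. From B3LYP/def2-SVP to B3LYP-D3(BJ)/def2-SVP this step's barrier goes from 27.4 kcal/mol to 23.0 kcal/mol: by -4.4 kcal/mol. The 54 steps of its class computed alike show -5.5 kcal/mol in the median for that change, eight of ten between -7.0 kcal/mol and -4.3 kcal/mol: this step lies inside that span. A next step of this class computed alike: its barrier at B3LYP/def2-SVP plus the class's median, give or take 1.5 kcal/mol, is what to expect at B3LYP-D3(BJ)/def2-SVP: it held in eight of ten or more of these steps. Taken as it is, this step's barrier at B3LYP/def2-SVP misses the one at B3LYP-D3(BJ)/def2-SVP by 4.4 kcal/mol; adding the median gives 21.9 kcal/mol and leaves 1.1 kcal/mol: within the allowance. This step is one of the 54 steps counted.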